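Notes to self on this one, starting from the groups drawn on and next to the reacting atoms in `[H]/N=[C:9](/C)[C:6](=[O:5])/[CH:7]=[CH:8]/N>>[H]/N=[C:9](/C)[C@@H:8](N)[CH:7]=[C:6]=[O:5]`. C8 carries an amino group and one hydrogen, and it is double-bonded to C7, which carries one hydrogen as well. C6 is the carbonyl carbon, with O5 as its oxygen, and it sits between C7 and C9. C9 is an imine carbon: it carries a methyl group and a doubly bonded nitrogen bearing one hydrogen. So the reactant is an open chain, an enaminone with the imine unit attached directly at its carbonyl carbon, and it holds no ring. The steps of its class are taken from two public data sets and computed anew: those in which the same pattern of bonds between the same elements forms, breaks and changes in order.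

The imine unit, C9 with its methyl group and its nitrogen, changes its point of attachment from C6 to C8, the two ends of the three-carbon unit C6, C7, C8. C9-C8 forms and C6-C9 breaks. C7-C8 drops to a single bond, and C6-C7 rises to a double bond. C6-O5 is drawn double on both sides. At the saddle point four of the five labelled atoms, C6, C7, C8 and C9, form a ring, and a bond that changes only in its computed order, C6-O5, lies outside it. The product is a ketene: C6 now bears two double bonds, one to C7 and one to O5, and nothing else. C8 is now a stereocentre, bearing the amino group, one hydrogen, C7 and C9.

Counted from the minimum at the reactant end of the path: electronic energies, gas phase, geometries from B3LYP-D3(BJ)/def2-SVP throughout. -0.4 kcal/mol: by so much this step's barrier moves from M06-2X/def2-TZVP, 68.1 kcal/mol, to ωB97M-V/def2-TZVP, 67.7 kcal/mol. Over 808 steps of the class, computed alike, that change has a median of +0.4 kcal/mol; its middle eight tenths run from -1.1 kcal/mol to +2.2 kcal/mol: this step lies inside that span. Between M06-2X/def2-TZVP and ωB97M-V/def2-TZVP the class's median move is small, +0.4 kcal/mol: on a next step of this class computed alike it is the allowance that counts: 1.8 kcal/mol around the barrier at M06-2X/def2-TZVP with the median added, as in eight of ten or more of these steps. For this step too the sum came within the allowance: 68.5 kcal/mol, 0.8 kcal/mol from its barrier at ωB97M-V/def2-TZVP; taken as it is, the barrier at M06-2X/def2-TZVP misses that at ωB97M-V/def2-TZVP by 0.4 kcal/mol; this step is itself among the 808 steps counted.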